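Bonds to make and break, straight off the drawn reaction: `CCC[C:6]#[N+:3][S-:5].c1coc([CH:2]=[CH2:4])n1>>CCC[C:6]1=[N:3][S:5][CH2:4][C@H:2]1c1ncco1`. The step drawn here, read from left to right, is a 1,3-dipolar cycloaddition of a nitrile sulfide to an alkene. Two new bonds have to appear, C6-C2 and S5-C4. Nothing is drawn as breaking outright: C6-N3 goes from a triple bond to a double bond, and C2-C4 drops to a single bond.

Now the two molecules. The nitrile sulfide is a three-atom chain of C6, N3 and S5, with a formal plus on N3 and a formal minus on S5. C6 carries an unbranched propyl group and no hydrogen. S5 is terminal, bonded only to N3. The other molecule is an alkene attached to an oxazole ring. C2 is the substituted alkene carbon: it bears one hydrogen and the oxazole, joined through the ring carbon that lies between the ring oxygen and the ring nitrogen. C4 is the methylene end, with two hydrogens and no substituent.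

The pairing as drawn: the carbon end of the chain, C6, bonds to the substituted alkene carbon C2, and the sulfur end, S5, bonds to the methylene end C4. N3 gets no new partner. The product is a neutral five-membered ring with sulfur and nitrogen adjacent, and both formal charges are gone. C2 is now a stereocentre, drawn as a single enantiomer, and the oxazole hangs on it unchanged.

Gas phase, electronic energies, barriers from the complex of the two partners; the geometries come from B3LYP-D3(BJ)/def2-SVP. The two molecules first bind to a complex that lies 2.4 kcal/mol below them at B3LYP/def2-SVP; from the separated molecules the saddle point stands at 10.6 kcal/mol: the barriers here count from the complex, where the climb starts. The depth of the complex is no sharp number here: in a double-zeta basis close partners borrow each other's basis functions, and that lowers both the complex and the transition state by a few kcal/mol against the separated molecules. From B3LYP/def2-SVP to B3LYP-D3(BJ)/def2-SVP this step's barrier goes from 13.0 kcal/mol to 9.8 kcal/mol: by -3.2 kcal/mol. Over 667 steps of the class, computed alike, that change has a median of -2.7 kcal/mol; its middle eight tenths run from -3.8 kcal/mol to -1.2 kcal/mol: this step lies inside that span. A next step of this class computed alike: its barrier at B3LYP/def2-SVP plus the class's median, give or take 1.5 kcal/mol, is what to expect at B3LYP-D3(BJ)/def2-SVP: it held in eight of ten or more of these steps. On this step itself 13.0 kcal/mol with the median added gives 10.3 kcal/mol, 0.5 kcal/mol from the 9.8 kcal/mol at B3LYP-D3(BJ)/def2-SVP: within that allowance; with nothing added the two barriers lie 3.2 kcal/mol apart; this step is itself among the 667 steps counted.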